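Start with the groups at the reacting atoms in this reaction: `O=c1o[cH:7][cH:1][cH:6][c:5]1Cl.CC(C)(C)[C:4]#[CH:8]>>CC(C)(C)[C:4]1=[CH:8][C@@:5]2(Cl)C(=O)O[C@@H:7]1[CH:1]=[CH:6]2`. As drawn, from left to right, this step is a Diels-Alder reaction of a 2-pyrone with an alkyne. The pyrone `O=c1o[cH:7][cH:1][cH:6][c:5]1Cl` is a ring that contains one oxygen, and its carbonyl carbon is bonded to that oxygen. C5 carries the chlorine and stands next to the carbonyl carbon. C7 carries a hydrogen and stands next to the ring oxygen. The alkyne `[CH:8]#[C:4]C(C)(C)C` has its triple bond between C4 and C8: C4 carries the tert-butyl group and C8 carries a hydrogen. The product `CC(C)(C)[C:4]1=[CH:8][C@:5]2(Cl)[CH:6]=[CH:1][C@H:7]1OC2=O` is a bicycle with C5 and C7 as its bridgeheads, joined by three bridges of two atoms each: the carbonyl carbon and the ring oxygen, C6 and C1, and C8 and C4. C5-C8 is a new bond, from the chlorine-bearing carbon to the hydrogen-bearing end of the alkyne. C7-C4 is a new bond, from the oxygen-bearing carbon to the end with the tert-butyl group. No bond is gone. C5-C6 drops to a single bond, C1-C7 drops to a single bond and C6-C1 rises to a double bond. C8-C4, a triple bond in the alkyne, is a double bond in the product. In the product C5 is bonded to the chlorine and three carbons, and C7 to the ring oxygen, a hydrogen and two carbons. By reaction energy is meant the difference between the separate, relaxed molecules of the two sides; the comparison is of electronic energies in the gas phase; the two levels differ in how the energy is computed, not in the structures: the geometries are those of B3LYP-D3(BJ)/def2-SVP. At B3LYP-D3(BJ)/def2-SVP this step's reaction energy is -36.4 kcal/mol; at ωB97M-V/def2-TZVP it is -39.2 kcal/mol; that is a shift of -2.8 kcal/mol. For this class (389 counted steps), the shift has its median at -2.1 kcal/mol; -3.2 kcal/mol to -1.2 kcal/mol holds eight of ten; this step is among those counted and lies inside that span. With a further step of this class in hand, take 2.1 kcal/mol off its reaction energy at B3LYP-D3(BJ)/def2-SVP to estimate the one at ωB97M-V/def2-TZVP, with a margin of 1.1 kcal/mol, as far as that span reaches from the median; it is the shift's spread that the margin measures: how near either level comes to the true value is another matter. On this step: -36.4 kcal/mol less 2.1 kcal/mol gives -38.5 kcal/mol; the calculation at ωB97M-V/def2-TZVP has -39.2 kcal/mol; the difference, 0.7 kcal/mol, is inside the margin.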